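The first thought on seeing `O=C[C@@H]1[C@H](Cl)[C@H:1]2[C:9](=O)[O:5][C@@H:6]1[CH:7]=[CH:3]2>>O=[C:9]=[O:5].O=C[C@@H]1[C@H](Cl)[CH:1]=[CH:3][CH:7]=[CH:6]1` goes to the lactone bridge. As drawn, two bonds break, C1-C9 and C6-O5, and the carbonyl carbon C9 leaves with O5 as carbon dioxide. The chloro group stands on the ring carbon bonded to C1, and the formyl group stands on the ring carbon bonded to C6. C1-C3 and C7-C6 rise to double bonds, while C3-C7 drops to a single bond. The remaining ring is a cyclohexadiene of six members that keeps both substituents.

As drawn, from left to right, this step is a retro-Diels-Alder loss of carbon dioxide from the bicyclic adduct of a 2-pyrone and an alkene.

The forecaster pictured the two bonds breaking at once. It judged the carbon-oxygen bond of the lactone to be the weaker and the more polar of the pair. The forecaster reasoned that O5 would gain the stability of a carbonyl oxygen as it departs. C6-O5 should therefore run ahead and be stretched further at the transition state. The forecaster thought the carbon-carbon bond to C9 stiffer and expected it to lag somewhat. The forecaster argued that forming carbon dioxide and a conjugated diene would supply the driving force. It expected the transition state to lie roughly midway along the path. The forecaster reasoned its barrier from one thought: extrusions from bicyclic lactones should be demanding but accessible.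

With the structures read, the energies come next. Here the level is ωB97M-V/def2-TZVP//B3LYP-D3(BJ)/def2-SVP in the gas phase, energies are told in electronic energy and a barrier is measured from the minimum at the reactant end of the path, save where something else is named. The overall step comes out with a reaction energy of -8.5 kcal/mol between the minima at the two ends of the path, in electronic energy at ωB97M-V/def2-TZVP//B3LYP-D3(BJ)/def2-SVP in the gas phase. The climb to the saddle point is given by a barrier of 38.9 kcal/mol above the minimum at the reactant end of the path, in electronic energy at ωB97M-V/def2-TZVP//B3LYP-D3(BJ)/def2-SVP in the gas phase. The blind forecast of 33.0 kcal/mol for the barrier in electronic energy above the minimum at the reactant end of the path at ωB97M-V/def2-TZVP//B3LYP-D3(BJ)/def2-SVP in the gas phase lies 5.9 kcal/mol under the calculated value.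

The saddle point itself carries a single imaginary frequency of 532i cm-1. Of the stretching of the two breaking bonds in the imaginary mode, C1-C9 makes up 64%. The lactone starts with C1-C9 measuring 1.53 Å at the reactant end of the path and C6-O5 measuring 1.45 Å.

The optimised saddle point has C1-C9 measuring 1.80 Å at the transition state. The forecast of 2.15 Å for C1-C9 is 0.35 Å longer than the calculated value. On the carbon-oxygen side the same structure has C6-O5 measuring 2.17 Å. The forecast of 2.35 Å for C6-O5 is 0.18 Å longer than the calculated value.

The next question is how far each bond has come. The bond orders are of Wiberg's kind, in the IAO basis and the charges are IAO charges, at B3LYP-D3(BJ)/def2-SVP. Around the ring the calculation has a C1-C3 bond order of 1.26 at the transition state, a C7-C6 bond order of 1.42 and a C3-C7 bond order of 1.46. The departing unit has an O5-C9 bond order of 1.51. The charge on the oxygen runs from -0.33 e on O5 at the reactant end of the path to -0.43 e on O5 at the transition state. The bond order of C1-C9 at the transition state, 0.57, is larger than that of C6-O5, 0.28. Along the path C1-C9 lags behind C6-O5, and the two breaking bonds come with a synchronicity of 0.70 at the transition state. The path has a single stage. C1-C9 has made 38% of its change in bond order at the transition state, and C6-O5 has made 70% of its change in bond order. On average the two breaking bonds stand at 54% of their change in bond order. The blind forecast that the transition state would be central holds: the saddle point is central.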